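`CC1(C)C[C@H:7]2[N:3]=[N:5][C@@H:9]1[CH:4]=[N:1]2>>CC1(C)C[CH:7]=[N:1][CH:4]=[CH:9]1.[N:5]#[N:3]`

`C[C@]1(C2CC2)C[C@@H:7]2[N:3]=[N:5][C@H:9]1[CH:4]=[N:1]2>>C[C@]1(C2CC2)C[CH:7]=[N:1][CH:4]=[CH:9]1.[N:5]#[N:3]`

Read from left to right, both reactions drawn here are of one class: each is a retro-Diels-Alder loss of dinitrogen from the bridged adduct of an azine and an alkene or allene.

The methyl member and the cyclopropyl member share one bridged core and one set of bond changes. In each reactant, C7 and C9 are the bridgehead carbons, and three bridges of two atoms join them. One bridge is N3 and N5, joined by a double bond, with N3 on C7 and N5 on C9. Another is N1 and C4, also joined by a double bond, with N1 on C7 and C4 on C9. The third is a methylene carbon on C7 and a quaternary carbon on C9. Two bonds break, C9-N5 and N3-C7, and no bond forms between atoms that were apart. In the same step, N5-N3 rises to a triple bond, C7-N1 rises to a double bond, N1-C4 drops to a single bond and C9-C4 rises to a double bond. The products are dinitrogen and a six-membered ring holding one nitrogen and two double bonds. The quaternary carbon carries the one change. In the methyl member it bears two methyl groups; in the cyclopropyl member a cyclopropyl group replaces one of them. That carbon is bonded directly to C9, and none of its own bonds breaks.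

No structure is optimised anew for the other kind of energy: geometries and harmonic frequencies are those of B3LYP-D3(BJ)/def2-SVP; the two barriers have the same kind of zero: the reactant at its lowest located minimum; two barriers that lie 1.0 kcal/mol or less apart count as too close to call; every barrier below is computed at B3LYP-D3(BJ)/def2-SVP in the gas phase; to get the zero-point-corrected energy, the harmonic vibrations' zero-point energy is added to the electronic energy.

In electronic energy one finds a barrier of 8.2 kcal/mol for the methyl member and of 9.4 kcal/mol for the cyclopropyl member: the methyl member has the lower barrier, by 1.2 kcal/mol.

In the zero-point-corrected energy the barrier is 6.2 kcal/mol for the methyl member and 7.3 kcal/mol for the cyclopropyl member; the gap is 1.1 kcal/mol, and the lower barrier is the methyl member's.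

Between electronic energy and the zero-point-corrected energy the two barriers move by -2.0 kcal/mol (the methyl member) and -2.1 kcal/mol (the cyclopropyl member); the cyclopropyl member's barrier less the methyl member's makes a gap of +1.2 kcal/mol before the change and of +1.1 kcal/mol after, a move of 0.1 kcal/mol.

Taking the counted pairs of the class together, 416 pairs of 385 reactions, a single barrier moves by a median of 1.9 kcal/mol, the gap of a pair by a median of 0.1 kcal/mol, signs left aside; eight of ten gaps stay within 0.1 kcal/mol; taken over the 71 pairs whose gap is called in electronic energy: the same order in the zero-point-corrected energy in 59, the other order in none, too close to call in 12; this pair is among those counted.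

With a further pair of the class in view, carry the gap over from electronic energy to the zero-point-corrected energy unchanged and allow 0.1 kcal/mol, which covers eight cases of ten; a barrier by itself moves by 1.9 kcal/mol in the median, at least twice as far as a gap (0.1 kcal/mol); these numbers leave aside how near the harmonic treatment comes to the truth.

With 0.1 kcal/mol, the move of this pair's gap lies within the allowance of 0.1 kcal/mol; the pair's order holds: the methyl member has the lower barrier in electronic energy and in the zero-point-corrected energy.

How often such an estimate holds was counted on some computed cases of the class; for further cases it may hold less often.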